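Let us take one pair of molecules and count the ways in which they can join. The diene is `C[C:9]([CH:3]=[CH2:1])=[CH2:7]`, with a methyl group on C9, and its partner is `C[C:4]([N+](=O)[O-])=[CH2:6]`, whose C4 bears both a methyl group and the nitro group while C6 is a plain methylene end. In every path the ends of the diene, C1 and C7, each take one carbon of the partner, and a ring of six carbons closes. What differs? Look at which end meets which carbon. In the two para paths the new bonds are C1-C4 and C7-C6, as in `C[C:9]([CH:3]=[CH2:1])=[CH2:7].C[C:4]([N+](=O)[O-])=[CH2:6]>>C[C:9]1=[CH:3][CH2:1][C@@:4](C)([N+](=O)[O-])[CH2:6][CH2:7]1`. In the two meta paths the partner is turned round, and the new bonds are C1-C6 and C7-C4, as in `C[C:9]([CH:3]=[CH2:1])=[CH2:7].C[C:4]([N+](=O)[O-])=[CH2:6]>>C[C:9]1=[CH:3][CH2:1][CH2:6][C@@:4](C)([N+](=O)[O-])[CH2:7]1`. Each of these pairings comes in an exo and an endo form, which gives four paths. In all four, C3-C9 rises to a double bond, while C1-C3, C9-C7 and C4-C6 each drop to a single bond.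

You now have three questions. How far have the new bonds come at each transition state? Do the two of them keep pace? And how high is each barrier?

A word on terms: by bond order is meant the Wiberg bond order in the IAO basis, by charge the IAO charge, at B3LYP-D3(BJ)/def2-SVP. Take the exo para path: on average the two forming bonds stand at 33% of their change in bond order at the transition state of the exo para path, and at the transition state of the exo para path, C7-C6 is further along than C1-C4. For exo meta, on average the two forming bonds stand at 34% of their change in bond order at the transition state of the exo meta path, and C1-C6 is further along than C7-C4 at the transition state of the exo meta path. Turn to endo meta, where on average the two forming bonds stand at 33% of their change in bond order at the transition state of the endo meta path, and at the transition state of the endo meta path, C7-C4 is less advanced than C1-C6. For endo para, on average the two forming bonds stand at 32% of their change in bond order at the transition state of the endo para path, and at the transition state of the endo para path, C7-C6 is further along than C1-C4. Which carbon of the partner do these four statements have in common? Read the labels again and you find C6, the methylene end, each time. As for the place of the saddle points, the transition state is early in all four paths. How evenly do the bonds change? The calculation ranks the paths, in rising order of the synchronicity at the transition state: the endo para path, 0.62, and the endo meta path, 0.66, and the exo para path, 0.67, about the same; the exo meta path, 0.73.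

Is the charge spread differently over the reacting atoms? The exo para saddle point carries a charge of 0.03 e on C4 at the transition state of the exo para path and a charge of -0.25 e on C6. Its exo meta counterpart has a charge of 0.04 e on C4 at the transition state of the exo meta path and a charge of -0.26 e on C6.

Now the energies, and their convention comes with them: the level is ωB97M-V/def2-TZVP//B3LYP-D3(BJ)/def2-SVP in the gas phase and the energies are given in electronic energy, unless something else is named; a barrier is counted from the separated molecules. Where do the products lie? They come out in rising order of the reaction energy in electronic energy between the separate, relaxed molecules of the two sides at ωB97M-V/def2-TZVP//B3LYP-D3(BJ)/def2-SVP in the gas phase: the endo meta path, -50.5 kcal/mol, and the exo meta path, -50.5 kcal/mol, and the exo para path, -50.4 kcal/mol, and the endo para path, -50.3 kcal/mol, about the same. Then the barriers, path by path. The exo para path has an 18.0 kcal/mol barrier in electronic energy above the separated molecules at ωB97M-V/def2-TZVP//B3LYP-D3(BJ)/def2-SVP in the gas phase on the exo para path. The exo meta path shows an 18.3 kcal/mol barrier in electronic energy above the separated molecules at ωB97M-V/def2-TZVP//B3LYP-D3(BJ)/def2-SVP in the gas phase on the exo meta path. The endo meta path comes to a 17.3 kcal/mol barrier in electronic energy above the separated molecules at ωB97M-V/def2-TZVP//B3LYP-D3(BJ)/def2-SVP in the gas phase on the endo meta path. The endo para path has a 16.6 kcal/mol barrier in electronic energy above the separated molecules at ωB97M-V/def2-TZVP//B3LYP-D3(BJ)/def2-SVP in the gas phase on the endo para path. How wide is the spread? The four values span a range of 1.7 kcal/mol between the lowest and the highest value of the barrier in electronic energy above the separated molecules at ωB97M-V/def2-TZVP//B3LYP-D3(BJ)/def2-SVP in the gas phase in the series. What does the switch of shape do within the para pairing? Computed, from the exo para path to the endo para path the barrier in electronic energy above the separated molecules at ωB97M-V/def2-TZVP//B3LYP-D3(BJ)/def2-SVP in the gas phase goes down by 1.4 kcal/mol, from 18.0 kcal/mol to 16.6 kcal/mol. For the two endo paths, the barrier in electronic energy above the separated molecules at ωB97M-V/def2-TZVP//B3LYP-D3(BJ)/def2-SVP in the gas phase of the endo meta path and that of the endo para path lie 0.7 kcal/mol apart, which counts as about the same. The verdict is that the endo para path and the endo meta path lie too close to name a winner.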